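Question: for the thermal opening of `C[C:5]1=[CH:4][CH:9](O)[C:10](=[O:6])[CH:3]=[CH:2]1` to `C[C:5](/[CH:4]=[CH:9]\O)=[CH:2]/[CH:3]=[C:10]=[O:6]`, how high is the barrier, how long is C9-C10 at the transition state, and where on the path does that transition state lie?

On seeing the structures, the forecaster thought of a thermal electrocyclic opening of the six-membered ring that moves six electrons. The forecaster reasoned that C9-C10 should already be weakened and polarized in the starting ring, since it joins a saturated carbon bearing a hydroxyl group to the carbonyl carbon. It reasoned that a lone pair of this hydroxyl oxygen could feed the developing pi character at C9, and that this should trim the cost of opening somewhat. The methyl group on C5 was thought to be remote from the action. The forecaster judged the ketene end of the product to be a poorer arrangement than a conjugated ring carbonyl, so the opening was expected to cost energy overall. From the usual cost of an opening of this type the forecaster inferred its value for the barrier. From the expected energy cost it concluded that the transition state should be late, and that C9-C10 should there be stretched beyond a stretched single bond.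

Now the structures as drawn. The labelled reaction is `C[C:5]1=[CH:4][CH:9](O)[C:10](=[O:6])[CH:3]=[CH:2]1>>C[C:5](=[CH:2]/[CH:3]=[C:10]=[O:6])/[CH:4]=[CH:9]\O`. One bond of the ring, C9-C10, breaks, and no new bond is drawn. The remaining ring bonds trade places along the chain. C9-C4 rises to a double bond, while C5-C4 drops to a single bond. C5-C2 rises to a double bond, while C3-C2 drops to a single bond. C10-C3 rises to a double bond, so that C10 carries two cumulated double bonds in the product. The hydroxyl group stays on C9 and the methyl group stays on C5. The reacting atoms form a ring of six at the transition state, and the path runs in one stage.

The question of geometry comes next. The calculation gives C9-C10 at 1.53 Å at the reactant end of the path and C9-C10 at 2.05 Å at the transition state. The saddle point carries a single imaginary frequency of 694i cm-1. To say how far the electrons have moved a convention is needed: by bond order is meant the Wiberg bond order in the IAO basis, by charge the IAO charge, at B3LYP-D3(BJ)/def2-SVP. The calculation then gives C9-C10 with a bond order of 0.39 at the transition state, and C9-C10 stands at 60% of its change in bond order. Around the carbon chain it gives C9-C4 with a bond order of 1.37, C5-C4 with a bond order of 1.36 and C5-C2 with a bond order of 1.39. On the carbonyl side it gives C3-C2 with a bond order of 1.40, C10-C3 with a bond order of 1.33 and C10-O6 with a bond order of 1.95. As for polarization at the two ends of the breaking bond, the calculation gives 0.06 e on C9 at the reactant end of the path and 0.34 e on C10. At the saddle point it gives 0.02 e on C9 at the transition state and 0.37 e on C10.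

The question of energy remains, and it needs its convention: what follows is electronic energy at ωB97M-V/def2-TZVP on geometries from B3LYP-D3(BJ)/def2-SVP in the gas phase wherever nothing else is named, with each barrier counted from the minimum at the reactant end of the path. The calculation gives a reaction energy of 21.7 kcal/mol in electronic energy between the minima at the two ends of the path at ωB97M-V/def2-TZVP//B3LYP-D3(BJ)/def2-SVP in the gas phase. For the climb itself, on this one geometry the barrier in electronic energy above the minimum at the reactant end of the path in the gas phase comes to 39.4 kcal/mol at B3LYP-D3(BJ)/def2-SVP, 43.4 kcal/mol at M06-2X/def2-TZVP and 45.3 kcal/mol at ωB97M-V/def2-TZVP.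

The answer closes item by item. On the length of the breaking bond: the blind forecast of 2.10 Å for C9-C10 at the transition state came out 0.05 Å too long, which counts as a hit. On the place of the transition state along the path: the blind forecast that the transition state would be late does not hold: this is a central transition state. On the barrier: the blind forecast of 31.0 kcal/mol for the barrier in electronic energy above the minimum at the reactant end of the path at ωB97M-V/def2-TZVP//B3LYP-D3(BJ)/def2-SVP in the gas phase came out 14.3 kcal/mol too low.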